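Let us start with what is drawn. The diene `[CH2:4]=[CH:2]/[CH:5]=[CH:3]/SCC` carries an ethylthio group on C3, one end of its four-carbon chain, and C4 at the other end is a bare methylene. Its partner `C[N:7]=[O:9]` has a methyl group on N7 and nothing on O9. In the product `CCS[C@@H:3]1[CH:5]=[CH:2][CH2:4][O:9][N:7]1C` a six-membered ring has closed. C3-N7 forms and C4-O9 forms, and C5-C2 rises to a double bond. C3-C5 drops to a single bond, C2-C4 drops to a single bond, and N7-O9 drops to a single bond. The transition state is endo.

Before any number, the expectation. The forecaster reasoned that sulfur's lone pair lifts the diene's highest occupied orbital. It reasoned that the nitroso partner is strongly electrophilic and has a weak pi bond, so that the barrier should be low. The forecaster thought that turning the diene into its cisoid form would add to the cost. For the reaction energy, the forecaster argued that trading three pi bonds for two new single bonds and one retained double bond should release energy. It thought that lone-pair repulsion across the nitrogen-oxygen single bond would take some of that back.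

Now we need a convention: energies are given in electronic energy at ωB97M-V/def2-TZVP//B3LYP-D3(BJ)/def2-SVP in the gas phase, unless something else is named, and a barrier is counted from the separated molecules. On that footing the saddle point stands at a barrier of 12.8 kcal/mol in electronic energy above the separated molecules at ωB97M-V/def2-TZVP//B3LYP-D3(BJ)/def2-SVP in the gas phase. On the height of this climb, the blind forecast of 12.0 kcal/mol for the barrier in electronic energy above the separated molecules at ωB97M-V/def2-TZVP//B3LYP-D3(BJ)/def2-SVP in the gas phase was 0.8 kcal/mol too low, which counts as a hit. The product side comes with a reaction energy in electronic energy between the separate, relaxed molecules of the two sides at ωB97M-V/def2-TZVP//B3LYP-D3(BJ)/def2-SVP in the gas phase that comes to -34.4 kcal/mol. The blind forecast of -30.0 kcal/mol for the reaction energy in electronic energy between the separate, relaxed molecules of the two sides at ωB97M-V/def2-TZVP//B3LYP-D3(BJ)/def2-SVP in the gas phase was 4.4 kcal/mol too high.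

Next we walk through the kinds of energy for the same saddle point. With vibrations at rest included we have a barrier of 15.3 kcal/mol in electronic energy with zero-point energy above the separated molecules at ωB97M-V/def2-TZVP//B3LYP-D3(BJ)/def2-SVP in the gas phase. The thermal step gives a barrier of 14.2 kcal/mol in enthalpy above the separated molecules at ωB97M-V/def2-TZVP//B3LYP-D3(BJ)/def2-SVP in the gas phase. The free energy of activation is the free-energy difference between the saddle point and the chosen starting state, the quantity that enters the rate expression. Here we write down a barrier of 27.7 kcal/mol in free energy (harmonic, 1 atm) above the separated molecules at ωB97M-V/def2-TZVP//B3LYP-D3(BJ)/def2-SVP in the gas phase. Treating the soft vibrations differently yields a barrier of 28.3 kcal/mol in free energy (low modes after Grimme, 1 atm) above the separated molecules at ωB97M-V/def2-TZVP//B3LYP-D3(BJ)/def2-SVP in the gas phase. Changing the standard state leaves us with a barrier of 25.8 kcal/mol in free energy (harmonic, 1 M) above the separated molecules at ωB97M-V/def2-TZVP//B3LYP-D3(BJ)/def2-SVP in the gas phase.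

Finally, from where do we count? Starting at the other zero, we get a barrier of 14.1 kcal/mol in electronic energy above the complex of the two partners at ωB97M-V/def2-TZVP//B3LYP-D3(BJ)/def2-SVP in the gas phase.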